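The question is how high the barrier of the step `C1(CN[c:9]2[cH:3][c:8]([O:5][C:4](C)(C)[CH:6]=[CH2:1])[c:10](c[c:12]2O)CNC2CCCCC2)CCCCC1>>C1C(CN[C:9]2[C@@H:3]([C:8](=[O:5])[C:10](=C[C:12]=2O)CNC2CCCCC2)[CH2:1][CH:6]=[C:4](C)C)CCCC1` stands and how long C1-C3 and C4-O5 are at its transition state.

The forecaster reasoned that the step would give up the benzene ring of the reactant. It thought that this loss should keep the barrier up.

In the reactant O5 links C4 to the ring carbon C8, and C4 also bears two methyl groups and the vinyl group made of C6 and C1. C3 is the ring carbon bonded to C8 and C9, and C9 bears an amino group. C1-C3 forms and C4-O5 breaks. What happens here is a Claisen shift of an allyl aryl ether.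

The forecaster argued that the tertiary C4 would have a weak bond to O5. It expected the substitution on C4 to stabilise the developing allyl fragment. It reasoned that the nitrogen on C9 would donate electron density onto C3 and make that carbon more nucleophilic. It expected this donation to help stabilise a polarised transition state, with negative charge on the aryloxy part and positive charge on the allyl part. Some cost should come from the amino group beside C3 and from the two methyl groups on C4. The forecaster concluded that the lowering features would outweigh these costs.

For the geometry, the forecaster pictured a dissociative transition state with both partial bonds long. It reasoned that bond breaking would run ahead of bond making. It expected the weak bond C4-O5 to be well stretched and the forming bond C1-C3 to remain long.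

A neural network potential named OrbMol v2 gave both energies and geometries. Barriers count from the minimum at the start of the path, as gas-phase electronic energy.

The computation finds a barrier of 34.1 kcal/mol. The blind guess of 30.0 kcal/mol for the barrier turned out 4.1 kcal/mol too low. The step also carries a reaction energy of 6.6 kcal/mol, from start to end of the path. The path started from one starting conformer.

The next question concerns the bonds at the saddle point. The Wiberg bond orders were taken from GFN2-xTB. The two bonds that form and break appear there with a C1-C3 bond order of 0.34 at the saddle point and a C4-O5 bond order of 0.28.

The drawn product has further changes. O5-C8, C6-C4 and C9-C12 have risen to double bonds in the product. C1-C6, C8-C3, C3-C9 and C8-C10 have dropped to single bonds in the product.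

The transition state has an O5-C8 bond order of 1.44 in the transition structure, a C6-C4 bond order of 1.40 and a C9-C12 bond order of 1.44. The vinyl bond appears there as a C1-C6 bond order of 1.48. The ring shows a C8-C3 bond order of 1.19, a C3-C9 bond order of 1.25 and a C8-C10 bond order of 1.16.

Now the lengths, beginning with the breaking bond. The optimised structures have a C4-O5 length of 1.45 Å at the reactant end of the path, and the saddle point has C4-O5 at 2.11 Å at the saddle. The forecast of 2.30 Å for C4-O5 was 0.19 Å too long.

The new bond comes next. The product has C1-C3 of length 1.56 Å at the path's end, and the saddle point has C1-C3 measuring 2.16 Å in the transition state. The guess of 2.45 Å for C1-C3 lay 0.29 Å too long. The potential was fitted to ωB97M-V with def2-TZVPD. A shift fitted to DFT on similar steps lowered the energy of the saddle point by three tenths of a kcal/mol.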